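`C[C@@:6]1(c2ccc(Cl)cc2)[CH2:4][C:5](=O)[O:2]1`

Let us start with what sits on the reacting atoms. C6 bears a methyl group and a para-chlorophenyl group, and it is bonded to O2 and C4. C5 is the carbonyl carbon, joined to C4 and O2. These four atoms make up a four-membered ring, and on the board the whole molecule is `C[C@@:6]1(c2ccc(Cl)cc2)[CH2:4][C:5](=O)[O:2]1`. On the right we draw `[CH2:4]=[C:6](C)c1ccc(Cl)cc1` and `O=[C:5]=[O:2]`. C4-C5 breaks, C6-O2 breaks, C4-C6 rises to a double bond and O2-C5 rises to a double bond.

From these structures the forecaster pictured C6-O2 breaking ahead of C4-C5. The forecaster reasoned that positive charge would then build on C6. It reasoned that a tertiary benzylic centre should carry that charge, and that the barrier should lie beneath that of the unsubstituted parent ring. The forecaster argued that two sigma bonds would still have to break without nucleophilic help. For the overall change, the forecaster expected a downhill step. It reasoned that opening the ring and forming carbon dioxide and a conjugated alkene should outweigh trading two sigma bonds for two pi bonds.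

Before any number goes on the board, we agree that what follows is electronic energy at ωB97M-V/def2-TZVP on geometries from B3LYP-D3(BJ)/def2-SVP in the gas phase wherever nothing else is named, with each barrier counted from the reactant at its lowest located minimum. How high is the saddle point? The calculation arrives at a barrier in electronic energy above the reactant at its lowest located minimum at ωB97M-V/def2-TZVP//B3LYP-D3(BJ)/def2-SVP in the gas phase that comes to 37.3 kcal/mol. As for the height of this climb, the blind forecast of 30.0 kcal/mol for the barrier in electronic energy above the reactant at its lowest located minimum at ωB97M-V/def2-TZVP//B3LYP-D3(BJ)/def2-SVP in the gas phase came out 7.3 kcal/mol too low.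

Now we walk through the kinds of energy. Zero-point energy comes on the board next, and we write a barrier in electronic energy with zero-point energy above the reactant at its lowest located minimum at ωB97M-V/def2-TZVP//B3LYP-D3(BJ)/def2-SVP in the gas phase that comes to 35.2 kcal/mol. Turning to enthalpy, going from electronic energy to enthalpy at B3LYP-D3(BJ)/def2-SVP in the gas phase lowers the barrier, counted from the reactant at its lowest located minimum, by 1.8 kcal/mol. Free energy with harmonic vibrations gives us a barrier in free energy (harmonic, 1 atm) above the reactant at its lowest located minimum at ωB97M-V/def2-TZVP//B3LYP-D3(BJ)/def2-SVP in the gas phase that comes to 34.7 kcal/mol.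

The treatment of low modes after Grimme gives each vibration an entropy between that of a harmonic oscillator and that of a free rotor, closer to the rotor the softer the vibration, while zero-point energy and enthalpy stay harmonic. With that treatment we reach a barrier in free energy (low modes after Grimme, 1 atm) above the reactant at its lowest located minimum at ωB97M-V/def2-TZVP//B3LYP-D3(BJ)/def2-SVP in the gas phase that comes to 34.9 kcal/mol. Moving the standard state, we write a barrier in free energy (low modes after Grimme, 1 M) above the reactant at its lowest located minimum at ωB97M-V/def2-TZVP//B3LYP-D3(BJ)/def2-SVP in the gas phase that comes to 34.9 kcal/mol.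

That leaves the two ends of the reaction. For these, the calculation yields a reaction energy of -7.2 kcal/mol in electronic energy between the separate, relaxed molecules of the two sides at ωB97M-V/def2-TZVP//B3LYP-D3(BJ)/def2-SVP in the gas phase. The blind forecast of -18.0 kcal/mol for the reaction energy in electronic energy between the separate, relaxed molecules of the two sides at ωB97M-V/def2-TZVP//B3LYP-D3(BJ)/def2-SVP in the gas phase came out 10.8 kcal/mol too low.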